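`O=[c:5]1[o:6][n:2][c:1](-[c:7]2ccccc2-c2ccncc2)[o:3]1`

On C1 of the reaction `O=[c:5]1[o:6][n:2][c:1](-[c:7]2ccccc2-c2ccncc2)[o:3]1>>O=[C:5]=[O:6].c1cc[c:7]([N:2]=[C:1]=[O:3])c(-c2ccncc2)c1` sits an aryl group, bonded through its carbon C7, and on C5 sits a carbonyl oxygen that carries no label. The step drawn here, read from left to right, is a loss of carbon dioxide from a dioxazolone to an isocyanate (the Lossen type).

What is bonded to what in the ring of the reactant `O=[c:5]1[o:6][n:2][c:1](-[c:7]2ccccc2-c2ccncc2)[o:3]1`? The ring has five atoms, in this order: C1, O3, C5, O6, N2, and N2 closes back onto C1. C5 stands between the two ring oxygens, O3 and O6, and bears the carbonyl oxygen outside the ring. N2 stands between O6 and C1, is joined to C1 by a double bond, and bears no group of its own. C1 stands between N2 and O3 and bears the aryl group.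

What does the aryl group carry? C7 belongs to a benzene ring. The ring carbon next to C7 bears a pyridine ring, bonded through the pyridine carbon opposite its nitrogen. None of the bonds within these two rings changes, and neither does the bond that joins them.

Which bonds change? Three bonds break: C7-C1, N2-O6 and C5-O3. One bond forms: C7-N2. C1-O3 rises to a double bond, and O6-C5 rises to a double bond. The five-membered ring is gone from both products.

What is new in the products? Carbon dioxide, `O=[C:5]=[O:6]`, holds C5 with O6 and the carbonyl oxygen, each by a double bond. The isocyanate `[O:3]=[C:1]=[N:2][c:7]1ccccc1-c1ccncc1` has N2 on the benzene ring, next to the carbon that bears the pyridine ring, and C1 now bears N2 and O3, each by a double bond, and no other atom.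

Both barriers count from the reactant at its lowest located minimum, at B3LYP-D3(BJ)/def2-SVP, with geometries and harmonic frequencies of that level, as an ideal gas at 298.15 K and 1 atm; in this class one molecule passes through the saddle point. From electronic to Gibbs free energy a barrier adds three changes: zero-point energy, thermal enthalpy, and entropy times minus the temperature. The barrier goes from 38.1 kcal/mol in electronic energy to 34.1 kcal/mol in free energy: by -4.0 kcal/mol. One molecule keeps its translation and nearly all its rotation: the entropy term alone comes to -1.6 kcal/mol. Over 233 counted reactions of the class: a median of -4.2 kcal/mol, -4.8 kcal/mol to -3.7 kcal/mol for four in five; here it lies inside that range. A margin of 0.6 kcal/mol around the electronic barrier less 4.2 kcal/mol took in at least four in five of these reactions: keep it for a further reaction. For this reaction the median correction gives 33.9 kcal/mol, the computed barrier 34.1 kcal/mol: a gap of 0.2 kcal/mol, inside the margin.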